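`COc1cccc([N+:1]([BH3-:5])=[C:2](C)C)c1`

Start with two bonds: H5-C2 has to form and B5-H5 has to break, and you can read both straight off the drawing, `COc1cccc([N+:1]([BH3-:5])=[C:2](C)C)c1>>COc1cccc([N:1]([BH2:5])[CH:2](C)C)c1`. What else do you see on the left? B5 is bonded to N1 and carries H5 with two further hydrogens. N1 bears a formal plus charge and B5 a formal minus, and C2 is double-bonded to N1 and carries two methyl groups. And on the right? The formal charges are gone, C2 holds the former H5 beside its two methyl groups, and C2-N1 drops to a single bond. The six-membered ring on N1, with its methoxy group meta to nitrogen, is the same on both sides.

As drawn, from left to right, this step is a hydride shift from boron to carbon in the Lewis adduct of a borane and an imine. The step starts from the Lewis adduct of the borane and the imine, and the B-N bond stays; this calculation treats that adduct alone, in the gas phase.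

What did the calculation work with? The saddle point and the minima on both sides were optimised at B3LYP-D3(BJ)/def2-SVP. The other two levels, M06-2X/6-31G(d) and PBE0-D3(BJ)/def2-SVP, are single points on those structures. That leaves two questions open for you. How high is the barrier for carrying H5 from B5 to C2 at each of these levels? And how far does the number shift when you change the level?

The level is B3LYP-D3(BJ)/def2-SVP in the gas phase and the energies are given in electronic energy, unless something else is named; a barrier is counted from the reactant at its lowest located minimum.

Take the shifts now, one level at a time, and begin with the level named M06-2X/6-31G(d). Going from B3LYP-D3(BJ)/def2-SVP to M06-2X/6-31G(d)//B3LYP-D3(BJ)/def2-SVP, in electronic energy in the gas phase, moves the barrier, counted from the reactant at its lowest located minimum, by 0.2 kcal/mol, which counts as about the same. What about the remaining single point, on the same structures? Going from B3LYP-D3(BJ)/def2-SVP to PBE0-D3(BJ)/def2-SVP//B3LYP-D3(BJ)/def2-SVP, in electronic energy in the gas phase, lowers the barrier, counted from the reactant at its lowest located minimum, by 1.7 kcal/mol.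

And the barriers themselves, level by level? Keeping the structures of the saddle point and of the minima on both sides as B3LYP-D3(BJ)/def2-SVP gave them, the barrier in electronic energy above the reactant at its lowest located minimum in the gas phase is 25.7 kcal/mol at B3LYP-D3(BJ)/def2-SVP, 25.5 kcal/mol at M06-2X/6-31G(d) and 24.0 kcal/mol at PBE0-D3(BJ)/def2-SVP.

Now look at the two ends of the path. What is the energy of the right-hand side, with the former H5 on C2, against the left-hand side, with H5 on B5? The calculation starts you off with a reaction energy of -23.5 kcal/mol in electronic energy between the separate, relaxed molecules of the two sides at B3LYP-D3(BJ)/def2-SVP in the gas phase. Next comes a reaction energy of -25.5 kcal/mol in electronic energy between the separate, relaxed molecules of the two sides at M06-2X/6-31G(d)//B3LYP-D3(BJ)/def2-SVP in the gas phase. Then you have a reaction energy of -23.4 kcal/mol in electronic energy between the separate, relaxed molecules of the two sides at PBE0-D3(BJ)/def2-SVP//B3LYP-D3(BJ)/def2-SVP in the gas phase.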